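`Cl/[CH:4]=[CH:7]/[CH:6]=[CH2:5].CN(C)C(=O)C[CH:9]=[O:8]`

Look first at what sits on the reacting atoms. In the diene, C4 carries the chlorine and is double-bonded to C7, while C5 is a methylene end double-bonded to C6. In the aldehyde, C9 is double-bonded to O8, and a methylene links C9 to the dimethylamide group. Here is the reaction as drawn: `Cl/[CH:4]=[CH:7]/[CH:6]=[CH2:5].CN(C)C(=O)C[CH:9]=[O:8]>>CN(C)C(=O)C[C@H:9]1[CH2:5][CH:6]=[CH:7][C@@H:4](Cl)[O:8]1`.

As drawn, from left to right, this step is a hetero-Diels-Alder reaction of a diene with a heterodienophile.

What changes? C5-C9 forms and C4-O8 forms, so the product is a six-membered ring holding O8. C5-C6 drops to a single bond, C7-C4 drops to a single bond, C9-O8 drops to a single bond, and C6-C7 rises to a double bond.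

How high should the climb be? The forecaster reasoned that a plain aldehyde would be a weak dienophile toward an ordinary diene. With no acid on the oxygen, the barrier should stay high. The forecaster thought the chlorine would do little to speed the addition. It judged that the saturated amide chain would barely activate the carbonyl. And the energy of the whole step? The forecaster reasoned that trading a carbon-oxygen pi bond and a carbon-carbon pi bond for two new sigma bonds would be favorable, but it expected less gain than in an all-carbon cycloaddition.

Now to the calculation, where unless something else is named, an energy here is an electronic energy at ωB97M-V/def2-TZVP on geometries from B3LYP-D3(BJ)/def2-SVP in the gas phase and a barrier is counted from the separated molecules. For this saddle point you get a barrier of 23.5 kcal/mol in electronic energy above the separated molecules at ωB97M-V/def2-TZVP//B3LYP-D3(BJ)/def2-SVP in the gas phase. On the height of the climb, the blind forecast of 28.0 kcal/mol for the barrier in electronic energy above the separated molecules at ωB97M-V/def2-TZVP//B3LYP-D3(BJ)/def2-SVP in the gas phase came out 4.5 kcal/mol too high.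

Is that the only barrier you could quote? Start with zero-point energy, which gives a barrier of 25.6 kcal/mol in electronic energy with zero-point energy above the separated molecules at ωB97M-V/def2-TZVP//B3LYP-D3(BJ)/def2-SVP in the gas phase. The enthalpy of activation is the enthalpy difference between the saddle point and the separated molecules, meaning the electronic energy difference with the zero-point, thermal and pressure-volume terms included. Here you find a barrier of 24.6 kcal/mol in enthalpy above the separated molecules at ωB97M-V/def2-TZVP//B3LYP-D3(BJ)/def2-SVP in the gas phase. Free energy comes next, with a barrier of 39.0 kcal/mol in free energy (harmonic, 1 atm) above the separated molecules at ωB97M-V/def2-TZVP//B3LYP-D3(BJ)/def2-SVP in the gas phase. Treat the low modes differently and you have a barrier of 39.9 kcal/mol in free energy (low modes after Grimme, 1 atm) above the separated molecules at ωB97M-V/def2-TZVP//B3LYP-D3(BJ)/def2-SVP in the gas phase. Change the standard state and the harmonic treatment gives a barrier of 37.1 kcal/mol in free energy (harmonic, 1 M) above the separated molecules at ωB97M-V/def2-TZVP//B3LYP-D3(BJ)/def2-SVP in the gas phase. With both changes in place, you read a barrier of 38.0 kcal/mol in free energy (low modes after Grimme, 1 M) above the separated molecules at ωB97M-V/def2-TZVP//B3LYP-D3(BJ)/def2-SVP in the gas phase.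

What about the method? Keep the structures and change only the single-point calculation: with the saddle point and the minima on both sides kept as optimised at B3LYP-D3(BJ)/def2-SVP, the barrier in electronic energy above the separated molecules in the gas phase comes to 18.1 kcal/mol at B3LYP-D3(BJ)/def2-SVP, 20.8 kcal/mol at M06-2X/6-31G(d), 18.9 kcal/mol at PBE0-D3(BJ)/def2-TZVP, 24.9 kcal/mol at ωB97X-D/def2-TZVP and 23.5 kcal/mol at ωB97M-V/def2-TZVP. How far does each method move the barrier? First, set against B3LYP-D3(BJ)/def2-SVP, M06-2X/6-31G(d)//B3LYP-D3(BJ)/def2-SVP raises the barrier, counted from the separated molecules, by 2.7 kcal/mol; both barriers are in electronic energy in the gas phase. Next, set against B3LYP-D3(BJ)/def2-SVP, PBE0-D3(BJ)/def2-TZVP//B3LYP-D3(BJ)/def2-SVP moves the barrier, counted from the separated molecules, by 0.8 kcal/mol: the two values count as about the same; both barriers are in electronic energy in the gas phase. Then, set against B3LYP-D3(BJ)/def2-SVP, ωB97X-D/def2-TZVP//B3LYP-D3(BJ)/def2-SVP raises the barrier, counted from the separated molecules, by 6.8 kcal/mol; both barriers are in electronic energy in the gas phase.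

Where does the step lead? The path ends with a reaction energy that comes to -28.2 kcal/mol in electronic energy between the minima at the two ends of the path at ωB97M-V/def2-TZVP//B3LYP-D3(BJ)/def2-SVP in the gas phase. The geometry's own method gives a reaction energy that comes to -27.2 kcal/mol in electronic energy between the minima at the two ends of the path at B3LYP-D3(BJ)/def2-SVP in the gas phase. Beside these stands a reaction energy that comes to -32.8 kcal/mol in electronic energy between the separate, relaxed molecules of the two sides at ωB97M-V/def2-TZVP//B3LYP-D3(BJ)/def2-SVP in the gas phase. The blind forecast of -17.0 kcal/mol for the reaction energy in electronic energy between the separate, relaxed molecules of the two sides at ωB97M-V/def2-TZVP//B3LYP-D3(BJ)/def2-SVP in the gas phase came out 15.8 kcal/mol too high.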